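I start with the drawing. One partner is the nitrone `C=C/[CH:4]=[N+:3](/C)[O-:2]`. C4 carries a hydrogen and a vinyl group, and it is double-bonded to N3. N3 carries a methyl group and a formal positive charge. O2 sits on N3 with a formal negative charge. The two reacting ends of this molecule are C4 and O2, with N3 between them. The other partner is the alkyne `N#CC[C:6]#[CH:7]`. C7 is the bare end and carries a hydrogen. C6 is the substituted end and carries the cyanomethyl group. The cyano group stands one methylene away from the triple bond.

I commit to the connectivity. C4 and O2 each take one alkyne carbon, and a ring of five atoms closes, made of C4, N3, O2, C6 and C7. Two new bonds form, and there are two ways to pair them. The substituted carbon at oxygen path joins C4 to C7 and O2 to C6: `C=C/[CH:4]=[N+:3](/C)[O-:2].N#CC[C:6]#[CH:7]>>C=C[C@H:4]1[N:3](C)[O:2][C:6](CC#N)=[CH:7]1`. The substituted carbon at carbon path joins C4 to C6 and O2 to C7: `C=C/[CH:4]=[N+:3](/C)[O-:2].N#CC[C:6]#[CH:7]>>C=C[C@H:4]1[N:3](C)[O:2][CH:7]=[C:6]1CC#N`. On both paths C4-N3 drops to a single bond, and the triple bond between C6 and C7 becomes a double bond. The cyanomethyl group ends on a ring carbon next to O2 on one path and next to C4 on the other.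

Now I take up the blind forecast. The forecaster reasoned that C4 would be the encumbered end of the nitrone. The forecaster expected that C6 would meet repulsion when placed against C4. Oxygen should offer no such repulsion. The forecaster argued that the occupied orbital of the alkyne would be polarized toward the bare carbon. It reasoned that the accepting orbital of the nitrone would be concentrated on its carbon. The forecaster judged that the cyanomethyl group would leave this polarization in place. The forecaster expected that the path joining C4 to C7 and O2 to C6 would have the lower barrier.

Here the level is ωB97M-V/def2-TZVP//B3LYP-D3(BJ)/def2-SVP in the gas phase, energies are told in electronic energy and a barrier is measured from the separated molecules, save where something else is named. The blind forecast that the substituted carbon at oxygen path would have the lower barrier does not hold: the barrier in electronic energy above the separated molecules at ωB97M-V/def2-TZVP//B3LYP-D3(BJ)/def2-SVP in the gas phase on the substituted carbon at carbon path, 11.5 kcal/mol, and that on the substituted carbon at oxygen path, 11.3 kcal/mol, are about the same.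

I set the two barriers against each other directly: the barrier in electronic energy above the separated molecules at ωB97M-V/def2-TZVP//B3LYP-D3(BJ)/def2-SVP in the gas phase of the substituted carbon at oxygen path and that of the substituted carbon at carbon path lie 0.2 kcal/mol apart, which counts as about the same. The substituted carbon at oxygen path and the substituted carbon at carbon path lie too close to name a winner.

Next I go to the transition states and ask how far each new bond has come. By bond order is meant the Wiberg bond order in the IAO basis, by charge the IAO charge, at B3LYP-D3(BJ)/def2-SVP. I walk the substituted carbon at oxygen path. C4-C7 stands at 34% of its change in bond order at the transition state of the substituted carbon at oxygen path, and O2-C6 stands at 33% of its change in bond order. Then I walk the substituted carbon at carbon path. C4-C6 stands at 32% of its change in bond order at the transition state of the substituted carbon at carbon path, and O2-C7 stands at 35% of its change in bond order. At the transition state of the substituted carbon at carbon path, O2-C7 and C4-C6 are about equally far along. I place both saddle points on their paths: the transition state is early in both paths.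

Now the charges, atom by atom. I begin at the nitrone carbon: the charge on C4 at the transition state of the substituted carbon at carbon path, -0.04 e, and that at the transition state of the substituted carbon at oxygen path, -0.02 e, are about the same. The nitrone oxygen comes next: the charge on O2 at the transition state of the substituted carbon at oxygen path, -0.43 e, is more negative than that at the transition state of the substituted carbon at carbon path, -0.40 e. The alkyne carbons I read path by path. I find C7 with a charge of -0.26 e at the transition state of the substituted carbon at oxygen path, beside C6 with a charge of 0.03 e. I find C6 with a charge of -0.10 e at the transition state of the substituted carbon at carbon path, beside C7 with a charge of -0.13 e.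

I move on to the two ring products: the reaction energy in electronic energy between the separate, relaxed molecules of the two sides at ωB97M-V/def2-TZVP//B3LYP-D3(BJ)/def2-SVP in the gas phase on the substituted carbon at carbon path, -48.5 kcal/mol, and that on the substituted carbon at oxygen path, -49.4 kcal/mol, are about the same.

One more look at the barriers, now at the level of the geometries: the barrier in electronic energy above the separated molecules at B3LYP-D3(BJ)/def2-SVP in the gas phase on the substituted carbon at carbon path, 7.7 kcal/mol, and that on the substituted carbon at oxygen path, 7.8 kcal/mol, are about the same.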